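To the forecaster, the first question on seeing the structures was how the two molecules should join. The step as drawn runs `O=c1o[cH:6][cH:2][cH:4][c:3]1F.FC(F)(F)c1ccc([C:9]#[CH:5])cc1>>O=C1O[C@@H:6]2[CH:2]=[CH:4][C@@:3]1(F)[C:9](c1ccc(C(F)(F)F)cc1)=[CH:5]2`. The step drawn here, read from left to right, is a Diels-Alder reaction of a 2-pyrone with an alkyne. Partner A is `O=c1o[cH:6][cH:2][cH:4][c:3]1F`, which bears C2, C3, C4 and C6, and partner B is `[CH:5]#[C:9]c1ccc(C(F)(F)F)cc1`, which bears C5 and C9.

C3 carries the fluorine and is bonded to the carbonyl carbon, while C6 is bonded to the ring oxygen. C5 is the terminal alkyne carbon, and C9 carries the aryl ring with its trifluoromethyl group. Two bonds form, C3-C9 and C6-C5, and no bond breaks. Inside the ring, C4-C2 rises to a double bond, while C2-C6 and C3-C4 drop to single bonds. The triple bond C9-C5 ends up as a double bond.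

The forecaster reasoned that the four ring carbons C6, C2, C4 and C3 should act as one unit and the two alkyne carbons as the other. The forecaster judged both partners to be poor in electrons. It reasoned that the ring carbonyl should deactivate partner A and that the fluorine should give little donation. It thought the trifluoromethyl group on the aryl ring should leave partner B a weak donor. The forecaster argued that such a mismatch should make the climb hard. Losing the stabilisation of the ring and bending the straight alkyne should each add to the cost. The forecaster concluded that all of this should push the barrier up.

The forecaster expected the two new bonds to differ in length at the saddle point. It mistook C6, beside the ring oxygen, for the electron-rich end, though in such a pyrone that carbon is the electrophilic end, and reasoned that bare C5 should reach it readily. The forecaster expected the substituents on C3 and C9 and, on that premise, a weaker electronic match to keep C3-C9 longer. The forecaster concluded that the transition state should stand near the middle of the path. It expected the shorter bond to be partly formed and the longer one still extended.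

Now to the calculation, starting with the new bond at C6. The finished bond comes out with a C6-C5 distance of 1.52 Å at the product end of the path. The saddle point has a C6-C5 distance of 1.97 Å at the transition state. The forecast of 2.15 Å for C6-C5 was 0.18 Å too long.

The other new bond joins the fluorine-bearing carbon to the carbon with the aryl ring. It finishes with a C3-C9 distance of 1.54 Å at the product end of the path. At the saddle point stands a C3-C9 distance of 2.60 Å at the transition state. The forecast of 2.45 Å for C3-C9 was 0.15 Å too short, which counts as a hit.

Next comes the height of the climb. Unless something else is named, an energy here is an electronic energy at ωB97M-V/def2-TZVP on geometries from B3LYP-D3(BJ)/def2-SVP in the gas phase, and a barrier is counted from the complex of the two partners. With the saddle point and the minima on both sides kept as optimised at B3LYP-D3(BJ)/def2-SVP, the barrier in electronic energy above the complex of the two partners in the gas phase comes to 22.3 kcal/mol at B3LYP-D3(BJ)/def2-SVP, 26.2 kcal/mol at M06-2X/6-311+G(d,p), 24.1 kcal/mol at M06-2X/6-31G(d), 20.1 kcal/mol at PBE0-D3(BJ)/def2-TZVP and 26.7 kcal/mol at ωB97M-V/def2-TZVP. The blind forecast of 26.0 kcal/mol for the barrier in electronic energy above the complex of the two partners at ωB97M-V/def2-TZVP//B3LYP-D3(BJ)/def2-SVP in the gas phase was 0.7 kcal/mol too low, which counts as a hit. Beyond the saddle point comes a reaction energy in electronic energy between the minima at the two ends of the path at ωB97M-V/def2-TZVP//B3LYP-D3(BJ)/def2-SVP in the gas phase that comes to -33.5 kcal/mol.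

The two molecules can also be set side by side through their frontier orbitals. Partner A has the HOMO of partner A at -6.8 eV at B3LYP-D3(BJ)/def2-SVP and the LUMO of partner A at -2.0 eV at B3LYP-D3(BJ)/def2-SVP. Partner B has the HOMO of partner B at -7.0 eV at B3LYP-D3(BJ)/def2-SVP and the LUMO of partner B at -1.7 eV at B3LYP-D3(BJ)/def2-SVP. The gap from the HOMO of partner A to the LUMO of partner B at B3LYP-D3(BJ)/def2-SVP, 5.0 eV, and the gap from the HOMO of partner B to the LUMO of partner A at B3LYP-D3(BJ)/def2-SVP, 5.0 eV, are about the same.

What remains is the look of the saddle point, told through its bonds. By bond order is meant the Wiberg bond order in the IAO basis, by charge the IAO charge, at B3LYP-D3(BJ)/def2-SVP. The saddle point has a single imaginary frequency of 512i cm-1. Of the stretching of the two forming bonds in the imaginary mode, C6-C5 makes up 88%. The new bonds stand with C6-C5 with a bond order of 0.47 at the transition state and C3-C9 with a bond order of 0.17. In the ring, the calculation has C4-C2 with a bond order of 1.44, C3-C4 with a bond order of 1.41 and C2-C6 with a bond order of 1.30. The old triple bond appears as C9-C5 with a bond order of 2.37. C6-C5 has made 47% of its change in bond order. C3-C9 has made 18% of its change in bond order. On average the two forming bonds stand at 33% of their change in bond order. The blind forecast that the transition state would be central does not hold: the transition state is early.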